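In `O=[C:5]=[CH:7]F.CO[C:2](OC)=[CH2:3]>>CO[C:2]1(OC)[C:5](=O)[C@@H:7](F)[CH2:3]1`, a fluorine and a hydrogen sit on C7, next to C5, which carries the oxygen of the carbonyl group, while two methoxy groups sit on C2, next to C3, which carries two hydrogens.

As drawn, from left to right, this step is a [2+2] cycloaddition of a ketene with an alkene to a cyclobutanone.

The ketene `O=[C:5]=[CH:7]F` is a short cumulated chain: the oxygen, C5 and C7 stand in a row, joined by two double bonds. C5 has these two neighbours and bears neither a hydrogen nor any other substituent. The alkene `CO[C:2](OC)=[CH2:3]` has one double bond, C2-C3, and its two ends differ as drawn. C2 is bonded to two oxygens, each of which carries a methyl group, whereas C3 is a methylene end with no group beyond its hydrogens. Four carbons react, two from each molecule. The drawn pairing links the carbonyl carbon of the ketene to the carbon with the methoxy groups, and the fluorine-bearing carbon to the methylene end. Thus C5-C2 forms and C7-C3 forms: two new carbon-carbon bonds, one at each end of the alkene. C7-C5 drops to a single bond, and C2-C3 drops to a single bond. The double bond between C5 and its oxygen stands on both sides of the drawn reaction, and no bond breaks. Every atom of the two molecules stays in the one product, with nothing split off. That product, `CO[C:2]1(OC)[C:5](=O)[C@@H:7](F)[CH2:3]1`, contains a new four-membered ring of carbons in the sequence C2, C5, C7, C3, and its carbonyl group is part of that ring. C7 is now a stereocentre, drawn as a single enantiomer.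

Both barriers count from the separated molecules, at B3LYP-D3(BJ)/def2-SVP, with geometries and harmonic frequencies of that level, as ideal gases at 298.15 K and 1 atm each; in this class two molecules meet at the saddle point.

The Gibbs free energy of activation is the electronic barrier plus the changes in zero-point energy and thermal enthalpy, plus the entropy term, which is minus the temperature times the change in entropy.

A correction of +15.6 kcal/mol leads from 13.0 kcal/mol in electronic energy to 28.6 kcal/mol in free energy.

Two molecules become one unit at the saddle point, so free motion turns into vibration: the entropy term alone comes to +15.0 kcal/mol.

Four in five of 86 counted reactions of the class show a correction from +12.9 kcal/mol to +14.9 kcal/mol, median +14.1 kcal/mol; here it lies over that range.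

Adding 14.1 kcal/mol to the electronic barrier of each of these reactions gave the one in free energy to within 1.2 kcal/mol in at least four cases in five: the margin to keep.

13.0 kcal/mol plus 14.1 kcal/mol makes 27.1 kcal/mol; computed: 28.6 kcal/mol; the gap, 1.5 kcal/mol, lies outside the margin.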